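Bonds first. In `Brc1ccc([C:8]2=[CH:3][C@@H:7]3O[C@H:1]2[CH:9]=[CH:5]3)cc1>>Brc1ccc([C:8]#[CH:3])cc1.o1[cH:7][cH:5][cH:9][cH:1]1` the bonds that have to go are C7-C3 and C1-C8: both break, and no bond forms between atoms that start out unbonded.

Now the reactant as drawn. C7 and C1 are the bridgeheads of a bicycle, and three bridges run between them. One bridge is a single oxygen. One is the pair C3 and C8, joined by a double bond, and the other is the pair C5 and C9, also joined by a double bond. The bromophenyl group stands on C8, while C3 carries a hydrogen. Leave the oxygen out and the carbons C7, C3, C8, C1, C9 and C5 make a six-membered ring. With the oxygen, the bicycle also holds two five-membered rings.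

Cut C7-C3 and C1-C8 and the bicycle comes apart into two molecules. One holds C8, C3 and the bromophenyl group: that is the alkyne `[CH:3]#[C:8]c1ccc(Br)cc1`, and C8-C3 rises to a triple bond. The other holds the oxygen, C7, C5, C9 and C1, a five-membered ring: that is furan, `[cH:9]1[cH:5][cH:7]o[cH:1]1`. In that ring C7-C5 and C9-C1 rise to double bonds, and C5-C9 drops to a single bond. The oxygen keeps both of its carbon neighbours throughout. Walk around the six-membered ring of the reactant and every one of its six bonds changes, all in the same step, and one molecule becomes two.

What does all this cost?

No structure was relaxed in a solvent: each number there rests on single points at the gas-phase geometries and is set against the gas phase; energies are electronic, at B3LYP-D3(BJ)/def2-SVP, the barrier counted from the minimum at the reactant end of the path; 0.5 kcal/mol or less counts as about the same.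

For the loss of C7-C3 and C1-C8 the calculation finds a barrier of 35.2 kcal/mol in the gas phase.

The saddle point in question links the intact bicycle with the separated alkyne and furan.

In the conductor-like model acetonitrile raises the barrier by 0.9 kcal/mol and toluene raises it by 0.5 kcal/mol: the second counts as about the same as in the gas phase.

In SMD acetonitrile raises the barrier by 1.3 kcal/mol and toluene raises it by 0.9 kcal/mol.

The conductor-like model and SMD lie within 0.5 kcal/mol of each other in the barrier, for each solvent.

By charge is meant the IAO charge.

The labelled atoms are the six ring carbons of the bicycle as drawn, C1, C3, C5, C7, C8 and C9, and at them C7-C3 and C1-C8 break, C7-C5 and C9-C1 rise to double bonds, C8-C3 rises to a triple bond and C5-C9 drops to a single bond.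

At the transition state the labelled atoms bear 0.11 e more charge, signs aside, than at the reactant end of the path.

Take 100 steps computed alike whose labelled atoms bear over 0.10 e more charge, signs aside, at the transition state: acetonitrile in the conductor-like model lowers the barrier in 62 of them, leaves it about the same in 21 and raises it in 17; this step is among the 17 with the higher barrier; in SMD acetonitrile raises this step's barrier.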